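`N#C[C:9]1=[CH:8][CH:4]=[CH:2]C1.CC[CH:7]=[S:5]`

Both reactions start from the same five-membered ring, `N#C[C:9]1=[CH:8][CH:4]=[CH:2]C1`, with the cyano group on C9, C9 double-bonded to C8 and C4 double-bonded to C2. Both also bring the same reacting unit to it, a carbon-sulfur double bond between C7 and S5. Drawn for the ethyl member, the step is `N#C[C:9]1=[CH:8][CH:4]=[CH:2]C1.CC[CH:7]=[S:5]>>CC[C@@H:7]1[C@@H:2]2C[C@@:9](C#N)([CH:8]=[CH:4]2)[S:5]1`. Two bonds form, C2-C7 and C9-S5, and a bridged ring comes out. C4-C8 rises to a double bond, while C2-C4, C8-C9 and C7-S5 each drops to a single bond. At the transition state the reacting atoms form a ring of six atoms, and both reactions take the exo path.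

The one change is the group on C7: ethyl in `CC[CH:7]=[S:5]`, oxazol-2-yl in `[S:5]=[CH:7]c1ncco1`. C7 gains a bond in this step, so the change sits directly on a reacting atom. Two things are open. How high is the barrier with each group? And which of the two new bonds answers to the change: C2-C7, formed at the carbon that carries the group, or C9-S5, formed at the sulfur on the other end of that carbon's double bond?

Now the barrier itself. Unless something else is named, barriers are counted from the separated molecules and given in electronic energy, in the gas phase, at ωB97M-V/def2-TZVP//B3LYP-D3(BJ)/def2-SVP. In the calculation, from the ethyl member to the oxazol-2-yl member the barrier in electronic energy above the separated molecules at ωB97M-V/def2-TZVP//B3LYP-D3(BJ)/def2-SVP in the gas phase goes down by 2.6 kcal/mol, from 9.7 kcal/mol to 7.1 kcal/mol.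

Then the two transition states, bond by bond. Bond orders are Wiberg bond orders in the IAO basis, at B3LYP-D3(BJ)/def2-SVP. Start at C2-C7, on the carbon that bears the group. The two members are about the same in the C2-C7 distance and the share of its change in bond order that C2-C7 has made, all at the transition state. Now C9-S5, at the sulfur. C9-S5 at the transition state of the ethyl member, 2.60 Å, is longer than that bond at the transition state of the oxazol-2-yl member, 2.44 Å. As for how far that bond has come, the share of its change in bond order that C9-S5 has made at the transition state of the oxazol-2-yl member, 41%, is larger than that at the transition state of the ethyl member, 30%. Setting the two new bonds side by side in one structure, at the transition state of the oxazol-2-yl member, C9-S5 and C2-C7 are about equally far along.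

Where does the step end? The reaction energy in electronic energy between the separate, relaxed molecules of the two sides at ωB97M-V/def2-TZVP//B3LYP-D3(BJ)/def2-SVP in the gas phase for the ethyl member, -27.8 kcal/mol, and that for the oxazol-2-yl member, -27.7 kcal/mol, are about the same. Then the barriers once more: the barrier in electronic energy above the separated molecules at B3LYP-D3(BJ)/def2-SVP in the gas phase for the ethyl member, 4.0 kcal/mol, and that for the oxazol-2-yl member, 3.2 kcal/mol, are about the same.

And the C9-S5 distance at the transition state: does it go along with the barrier in this pair?

In this pair the lower barrier in electronic energy above the separated molecules at ωB97M-V/def2-TZVP//B3LYP-D3(BJ)/def2-SVP in the gas phase goes with the shorter C9-S5 distance at the transition state.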